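`[CH2:4]=[S+:1][O-:8].C/[CH:9]=[CH:5]\c1cccc(C#N)c1`

On the alkene, C9 carries a methyl group and C5 carries a benzene ring with a cyano group at the meta position. On the other partner, C4 is a methylene end joined to S1, which also carries O8. The step as drawn is `[CH2:4]=[S+:1][O-:8].C/[CH:9]=[CH:5]\c1cccc(C#N)c1>>C[C@H:9]1[O:8][S:1][CH2:4][C@H:5]1c1cccc(C#N)c1`.

As drawn, from left to right, this step is a 1,3-dipolar cycloaddition of a sulfine (a thiocarbonyl oxide) to an alkene.

Two bonds form, C4-C5 and O8-C9, closing a five-membered ring of C4, C5, C9, O8 and S1. C5-C9 drops to a single bond, and so does C4-S1.

The forecaster reasoned that the cyano group would make the alkene somewhat more electrophilic and lower the barrier a little. The small methylene end should keep the cost low as well. The forecaster judged that swapping one alkene pi bond and the dipole's pi system for two new single bonds would make the step clearly downhill. The forecaster argued that the weak sulfur-oxygen bond of the ring and the stabilised dipole would hold the energy release back.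

How high is the climb? What follows is electronic energy at ωB97M-V/def2-TZVP on geometries from B3LYP-D3(BJ)/def2-SVP in the gas phase wherever nothing else is named, with each barrier counted from the separated molecules. The calculation finds a barrier in electronic energy above the separated molecules at ωB97M-V/def2-TZVP//B3LYP-D3(BJ)/def2-SVP in the gas phase that comes to 20.3 kcal/mol. The blind forecast of 15.0 kcal/mol for the barrier in electronic energy above the separated molecules at ωB97M-V/def2-TZVP//B3LYP-D3(BJ)/def2-SVP in the gas phase lies 5.3 kcal/mol under the calculated value.

Now take the same saddle point through the other kinds of energy. Next comes a barrier in electronic energy with zero-point energy above the separated molecules at ωB97M-V/def2-TZVP//B3LYP-D3(BJ)/def2-SVP in the gas phase that comes to 21.8 kcal/mol. After that stands a barrier in enthalpy above the separated molecules at ωB97M-V/def2-TZVP//B3LYP-D3(BJ)/def2-SVP in the gas phase that comes to 21.2 kcal/mol. The step to free energy brings a barrier in free energy (harmonic, 1 atm) above the separated molecules at ωB97M-V/def2-TZVP//B3LYP-D3(BJ)/def2-SVP in the gas phase that comes to 34.6 kcal/mol. Its companion with the softer treatment of low modes is a barrier in free energy (low modes after Grimme, 1 atm) above the separated molecules at ωB97M-V/def2-TZVP//B3LYP-D3(BJ)/def2-SVP in the gas phase that comes to 35.1 kcal/mol.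

The standard state simply names the concentration or pressure at which each molecule is taken to stand when its free energy is counted, a set pressure for a gas and a set concentration for a dissolved species. On the concentration footing, the calculation has a barrier in free energy (harmonic, 1 M) above the separated molecules at ωB97M-V/def2-TZVP//B3LYP-D3(BJ)/def2-SVP in the gas phase that comes to 32.7 kcal/mol. Beside it stands a barrier in free energy (low modes after Grimme, 1 M) above the separated molecules at ωB97M-V/def2-TZVP//B3LYP-D3(BJ)/def2-SVP in the gas phase that comes to 33.2 kcal/mol.

Now keep the geometries and change the method. On the geometries optimised at B3LYP-D3(BJ)/def2-SVP, the saddle point's and those of the minima on both sides, the barrier in electronic energy above the separated molecules in the gas phase comes to 9.1 kcal/mol at B3LYP-D3(BJ)/def2-SVP, 13.7 kcal/mol at M06-2X/6-311+G(d,p), 12.8 kcal/mol at M06-2X/6-31G(d), 14.4 kcal/mol at ωB97X-D/def2-SVP and 20.3 kcal/mol at ωB97M-V/def2-TZVP. Set against the geometry's own method, in electronic energy in the gas phase, the change from B3LYP-D3(BJ)/def2-SVP to M06-2X/6-31G(d)//B3LYP-D3(BJ)/def2-SVP raises the barrier, counted from the separated molecules, by 3.7 kcal/mol. For the next pairing, in electronic energy in the gas phase, the change from B3LYP-D3(BJ)/def2-SVP to M06-2X/6-311+G(d,p)//B3LYP-D3(BJ)/def2-SVP raises the barrier, counted from the separated molecules, by 4.6 kcal/mol. Last in this row, in electronic energy in the gas phase, the change from B3LYP-D3(BJ)/def2-SVP to ωB97X-D/def2-SVP//B3LYP-D3(BJ)/def2-SVP raises the barrier, counted from the separated molecules, by 5.3 kcal/mol.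

That leaves where the step leads. The path has a reaction energy of -31.9 kcal/mol in electronic energy between the minima at the two ends of the path at ωB97M-V/def2-TZVP//B3LYP-D3(BJ)/def2-SVP in the gas phase. The geometry's own method gives a reaction energy of -36.4 kcal/mol in electronic energy between the minima at the two ends of the path at B3LYP-D3(BJ)/def2-SVP in the gas phase. The calculation also reports a reaction energy of -38.2 kcal/mol in electronic energy between the separate, relaxed molecules of the two sides at ωB97M-V/def2-TZVP//B3LYP-D3(BJ)/def2-SVP in the gas phase. The blind forecast of -26.0 kcal/mol for the reaction energy in electronic energy between the separate, relaxed molecules of the two sides at ωB97M-V/def2-TZVP//B3LYP-D3(BJ)/def2-SVP in the gas phase lies 12.2 kcal/mol over the calculated value.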